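In `[CH:6]#[N+:4][S-:9].C1CC[C:5](=[O:1])C1>>C1CC[C:5]2(C1)[CH:6]=[N:4][S:9][O:1]2`, the bonds to be made are C6-C5 and S9-O1, and what has to give way is one bond each of the multiple bonds C6-N4 and C5-O1.

As drawn, from left to right, this step is a 1,3-dipolar cycloaddition of a nitrile sulfide to a carbonyl group. This way round is one of two ways in which these two partners could add; calculation alone does not settle which way such partners take in an experiment.

What are the two partners? The first, `[CH:6]#[N+:4][S-:9]`, is a chain of three heavy atoms: C6 is triple-bonded to N4, and N4, with a formal plus charge, is joined to S9, with a formal minus charge. The second, `[O:1]=[C:5]1CCCC1`, is a ketone in a five-membered carbon ring. Its carbonyl group is C5 and O1.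

What sits at the reacting atoms? The carbon ring of the ketone stands at C5, and one hydrogen stands at C6.

What stands on the right? One neutral molecule, `[CH:6]1=[N:4][S:9][O:1][C:5]12CCCC2`, holds a new five-membered ring of two carbons, a nitrogen, a sulfur and an oxygen. This ring shares one carbon with the carbon ring of the ketone, a spiro centre. That shared carbon is C5. C6-N4 is a double bond on this side, and C5-O1 drops to a single bond.

The two reaction energies told here are taken between the separate, relaxed molecules of the two sides, as the product side's energy less the reactant side's; the geometries, the harmonic frequencies and the energies all come from one level, B3LYP-D3(BJ)/def2-SVP in the gas phase; in this class two molecules become one; each species counts as an ideal gas at 1 atm, 298.15 K. This step has an electronic reaction energy of -13.8 kcal/mol; in free energy it stands at 1.5 kcal/mol: a correction of +15.3 kcal/mol. Two molecules end as one, so free motion has turned into vibration: the entropy term alone comes to +12.5 kcal/mol; the rest of the correction, +2.8 kcal/mol, is zero-point energy and thermal enthalpy. Over 22,021 computed steps of every class in which two molecules become one (up to 28 non-hydrogen atoms), the median correction is +18.1 kcal/mol, four in five from +16.1 kcal/mol to +19.7 kcal/mol; without a class to go by, the estimate is the electronic reaction energy plus 18.1 kcal/mol, give or take 2.0 kcal/mol. That margin comes from the classes counted, most of them cycloadditions, and does not hold for every class: many steps that join two molecules add only about 15 kcal/mol. Among 63 counted steps of this class the median correction is +17.1 kcal/mol; +15.7 kcal/mol to +18.1 kcal/mol holds four in five; the step told here stands under that range. On a further step of the class the estimate of the reaction energy in free energy is its electronic reaction energy plus 17.1 kcal/mol, give or take 1.4 kcal/mol, that range's farthest reach from its median; it is the correction's spread that the margin measures: how accurate the reaction energy is at this level is another matter. For this step the count of molecules alone leads to 4.3 kcal/mol, the calculation to 1.5 kcal/mol: a gap of 2.8 kcal/mol, outside the count's margin of 2.0 kcal/mol. By the class's median, -13.8 kcal/mol plus 17.1 kcal/mol, the estimate for this step is 3.3 kcal/mol: a gap of 1.8 kcal/mol to the computed 1.5 kcal/mol, outside the class's margin of 1.4 kcal/mol; on this step the class's rule is the closer of the two. For steps of this kind the more reliable ωB97M-V/def2-TZVP puts the electronic reaction energy about 10 kcal/mol lower than B3LYP-D3(BJ)/def2-SVP does, which would make it about -24 kcal/mol for this step. In free energy that makes about -8 kcal/mol, which is downhill, not uphill.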